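The forecaster had the structures, the bonds that change, the level and the medium. It had no number of the calculation: no length, no energy, no charge. The drawing of the step is this: `N#CC/[CH:7]=[S+:5]/[O-:8].CC(=O)[C:1]#[CH:4]>>CC(=O)[C:1]1=[CH:4][O:8][S:5][C@@H:7]1CC#N`.

The step drawn here, read from left to right, is a 1,3-dipolar cycloaddition of a sulfine (a thiocarbonyl oxide) to an alkyne. Partner A is `N#CC/[CH:7]=[S+:5]/[O-:8]`, which bears S5, C7 and O8, and partner B is `[CH:4]#[C:1]C(C)=O`, which bears C1 and C4.

What do the drawings show? C7 carries a cyanomethyl group and a double bond to S5. S5 has the formal positive charge and carries O8, which has the formal negative charge. In partner B, C1 carries an acetyl group and a triple bond to C4, and C4 carries a hydrogen. Two bonds form, C7-C1 and O8-C4, and C7-S5 drops to a single bond. The ring of the product has five atoms, C1, C4, O8, S5 and C7, and C1-C4 is drawn there as a double bond.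

What should the step look like to somebody with only these drawings? The forecaster reasoned that the sulfine carbon would have the larger orbital coefficient and form the stronger bond. It expected the carbon-oxygen bond to be weaker and to trail the carbon-carbon bond at the transition state. The forecaster judged that C7-C1 should be the shorter of the two forming bonds there. The forecaster assumed that the cyanomethyl group would slow the dipole only slightly. The forecaster reasoned that the acetyl group should lower the empty orbital of the alkyne and speed the addition. The forecaster then guessed a value for the barrier above the complex. The forecaster concluded that the transition state would be central, with both bonds stretched and the ring only partly closed.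

The calculation reaches a saddle point with a single imaginary frequency of 428i cm-1, and the path runs in one stage. How long are the two forming bonds there? The optimised structure has C7-C1 at 2.36 Å at the transition state. The forecast of 2.20 Å for C7-C1 came out 0.16 Å too short. The oxygen side has O8-C4 at 1.97 Å. The forecast of 2.40 Å for O8-C4 came out 0.43 Å too long. In the imaginary mode, C7-C1 makes up 42% of the stretching of the two forming bonds in the imaginary mode, and O8-C4 makes up 58% of the stretching of the two forming bonds in the imaginary mode. The finished ring has C7-C1 at 1.52 Å at the product end of the path and O8-C4 at 1.33 Å.

How far have the bonds come at the saddle point? Charges are IAO charges and bond orders are Wiberg bond orders in the IAO basis, at B3LYP-D3(BJ)/def2-SVP. The two forming bonds stand at a C7-C1 bond order of 0.26 at the transition state and an O8-C4 bond order of 0.39. The bonds that the partners bring along show a C7-S5 bond order of 1.41, a C1-C4 bond order of 2.41 and an S5-O8 bond order of 1.13. The step has a synchronicity of 0.89 at the transition state. C7-C1 has made 26% of its change in bond order at the transition state, and O8-C4 has made 33% of its change in bond order. The blind forecast that the carbon-oxygen bond would be weaker and trail the carbon-carbon bond does not hold. On average the two forming bonds stand at 30% of their change in bond order. On where the saddle point stands along the path: the blind forecast that the transition state would be central does not hold: the transition state is early.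

Does charge pass between the partners on the way there? Partner A has given up 0.05 e of charge at the transition state, and partner B has taken up 0.05 e of charge at the transition state. C7 starts with a charge of -0.38 e on C7 at the reactant end of the path and stands at a charge of -0.26 e on C7 at the transition state. O8 starts with a charge of -0.78 e on O8 at the reactant end of the path and stands at a charge of -0.65 e on O8 at the transition state.

Now the energies. Barriers are counted from the complex of the two partners; unless something else is named they are given in electronic energy, in the gas phase, at ωB97M-V/def2-TZVP//B3LYP-D3(BJ)/def2-SVP. The step as a whole comes with a reaction energy of -56.6 kcal/mol in electronic energy between the minima at the two ends of the path at ωB97M-V/def2-TZVP//B3LYP-D3(BJ)/def2-SVP in the gas phase. What does it take to bring the partners into the geometry of the saddle point? The 11.1 kcal/mol of electronic energy to distort partner A, the 8.2 kcal/mol of electronic energy to distort partner B and the electronic interaction energy of -16.2 kcal/mol between them add up to the barrier of 3.1 kcal/mol in electronic energy above the separated molecules at B3LYP-D3(BJ)/def2-SVP in the gas phase. The second starting point gives a barrier of 22.3 kcal/mol in electronic energy above the complex of the two partners at ωB97M-V/def2-TZVP//B3LYP-D3(BJ)/def2-SVP in the gas phase. The blind forecast of 18.0 kcal/mol for the barrier in electronic energy above the complex of the two partners at ωB97M-V/def2-TZVP//B3LYP-D3(BJ)/def2-SVP in the gas phase came out 4.3 kcal/mol too low.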